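`N#Cc1ccc(-[n:9]2[n:3][c:6](-c3ccccc3)[o:7][c:5]2=O)cc1`

A phenyl ring with a cyano group para to N9 sits on N9, an unsubstituted phenyl ring sits on C6, and a carbonyl oxygen outside the ring sits on C5, in the reaction drawn as `N#Cc1ccc(-[n:9]2[n:3][c:6](-c3ccccc3)[o:7][c:5]2=O)cc1>>N#Cc1ccc([N-:9][N+:3]#[C:6]c2ccccc2)cc1.O=[C:5]=[O:7]`. The step drawn here, read from left to right, is a loss of carbon dioxide from a 1,3,4-oxadiazol-2(3H)-one to a nitrile imine.

What does the reactant look like around these atoms? Its ring has five members: N9, N3, C6, O7 and C5 in that order, with C5 bonded back to N9. C5 is the carbonyl carbon, and its ring neighbours are N9 and O7. The reactant carries no formal charge.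

Which bonds are lost? Two bonds break: C6-O7 and N9-C5. These two breaks divide the ring into two parts. One part holds C5 and O7, and with the carbonyl oxygen it becomes the product `O=[C:5]=[O:7]`. In that molecule C5-O7 rises to a double bond, and C5 carries two double bonds.

What is the other part? It is the open chain `N#Cc1ccc([N-:9][N+:3]#[C:6]c2ccccc2)cc1`, in which N9 is bonded to N3 and N3 to C6. N9 carries a negative formal charge and N3 a positive one, and the two charges cancel in this neutral product. C6-N3 is drawn as a triple bond.

The structures are the gas-phase ones throughout, and a solvent model is laid on them in single-point calculations; every barrier is taken from the reactant at its lowest located minimum; every barrier here is an electronic energy at B3LYP-D3(BJ)/def2-SVP. This step's barrier stands at 52.5 kcal/mol in the gas phase and at 49.7 kcal/mol in a conductor-like polarizable continuum model of acetonitrile: the change of medium shifts the barrier by -2.8 kcal/mol. Taking the 111 counted steps of the class together, the same change of medium shifts the barrier by -4.0 kcal/mol in the median, and by -5.4 kcal/mol to -2.7 kcal/mol in eight of ten; this step, itself counted, lies within that span. Should a further step of the class come up, the estimate of the barrier in the conductor-like model of acetonitrile is the value in the gas phase less 4.0 kcal/mol; the margin on that is 1.4 kcal/mol (so far does the span reach from its median); the margin takes up the spread of the shift: how near a continuum model comes to a real solvent is another matter. With this step's own numbers the rule reads 52.5 kcal/mol less 4.0 kcal/mol, or 48.5 kcal/mol; the barrier computed in the conductor-like model of acetonitrile is 49.7 kcal/mol; the two lie 1.2 kcal/mol apart, inside the margin; the barrier in the gas phase, left as it is, lies 2.8 kcal/mol from the value computed in the conductor-like model of acetonitrile.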